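A: Here is the step: `c1cccc(c1)-c1c(c(c([nH]n1)=O)[C@]([O-:1])(OCC(F)(F)F)[NH2+:6]CCC)-c1ccccc1.c1ccc[c:5]([nH:9]1)=[O:3]>>C(C(F)(F)F)O[C@@](c1c(=O)[nH]nc(c1-c1ccccc1)-c1ccccc1)([NH:6]CCC)[OH:1].c1ccc[c:5]([OH:3])[n:9]1`. The forecaster thought of the charges at once: separated charges on neighbouring atoms would be very costly in the gas phase.

B: As drawn, the step is a proton relay by way of 2-pyridone which converts a zwitterionic tetrahedral adduct into the neutral one. What did those charges suggest for O1 and N6?

A: The forecaster reasoned that O1 would remain a very strong base. It judged that the trifluoroethoxy group and the ring would soften that alkoxide only a little. It reasoned as well that N6 would remain a strong acid, since nothing would stabilise its positive charge.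

B: Does the pyridone pay anything for changing form?

A: The forecaster mistakenly assumed that it should pay a tautomer penalty (in the gas phase the free hydroxy form is slightly the more stable), and thought that penalty would be small beside the gain from neutralising the charges.

B: What did that mean for the barrier?

A: The forecaster pictured a tight reactant, with H9 pulled strongly toward O1 and H6 pulled toward O3. What barrier remained should come mostly from tightening the ring of contacts and from distorting the geometry around the tetrahedral carbon.

B: And the two protons at the saddle point?

A: O1 was thought to be the most basic site, so H9 should sit close to it, only moderately beyond a normal hydroxyl bond. The forecaster expected N6-H6 to be stretched but unbroken. It reasoned that the ammonium's acidity would rise only once the charge on O1 was quenched. The forecaster pictured both protons in the shared range.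

B: Now the numbers. What stands behind them?

A: The energies and structures are those of the neural network potential OrbMol v2. The zero is the minimum at the start of the path, in gas-phase electronic energy, if nothing else is said; in that minimum the molecules form one complex. The barrier comes from a single initial conformer.

B: What is the barrier?

A: The computation gives a 4.7 kcal/mol barrier. The blind forecast of 2.5 kcal/mol for the barrier proved 2.2 kcal/mol too low.

B: And the energy between reactant and product?

A: Next comes a -0.8 kcal/mol reaction energy from start to end of the path, with the products still together as one complex.

B: Take H9 now. It sits on N9 in the reactant and on O1 in the product. What does the saddle point show?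

A: The saddle point shows O1-H9 at 1.11 Å in the transition structure. The forecast of 1.15 Å for O1-H9 ended up 0.04 Å too long. The product has O1-H9 of length 1.00 Å at the product end.

B: And the other bond to H9?

A: The reactant has an N9-H9 length of 1.05 Å at the reactant end, and the saddle point has an N9-H9 separation of 1.40 Å at the saddle point. The Wiberg bond orders are those of GFN2-xTB.

B: What are the values for H9?

A: The optimised structure carries an O1-H9 bond order of 0.56 at the saddle and an N9-H9 bond order of 0.30.

B: Now H6, on N6 in the reactant and on O3 in the product. Take the pyridone oxygen.

A: The transition state has H6-O3 measuring 1.42 Å in the transition state, and the product has an H6-O3 length of 1.00 Å at the path's product end. The saddle point carries an H6-O3 bond order of 0.24 at the transition state, beside an O3-C5 bond order of 1.38.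

B: That leaves N6-H6.

A: The saddle point carries an N6-H6 bond order of 0.63. The reactant has an N6-H6 distance of 1.05 Å at the path's reactant end, and the saddle point has an N6-H6 separation of 1.13 Å in the transition structure. The forecast of 1.18 Å for N6-H6 came out 0.05 Å too long. The potential imitates ωB97M-V in def2-TZVPD. One shift fitted to DFT on similar steps lowered the energy of the saddle point by three tenths of a kcal/mol.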